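What changes, atom by atom, between the two sides of `C[n:9]1[n:4][n:1][c:2](-c2ccc(-c3ccccn3)o2)[n:6]1>>C[N-:9][N+:6]#[C:2]c1ccc(-c2ccccn2)o1.[N:4]#[N:1]`?

On the left, a methyl group sits on the ring nitrogen N9 and a furan ring sits on the ring carbon C2. That furan is joined to C2 through the carbon next to its oxygen, and the carbon on the other side of that oxygen carries a pyridine ring, attached through the carbon next to the pyridine nitrogen.

The step drawn here, read from left to right, is a loss of dinitrogen from a 2-substituted tetrazole to a nitrile imine.

The reactant holds a ring of five atoms: four nitrogens and one carbon. N4 and N1 stand side by side in that ring, N4 bonded to N9 and N1 bonded to C2. Two bonds break: N9-N4 and C2-N1. With both gone, the ring is open and N4 and N1 form a separate molecule of two atoms, dinitrogen, in which N4-N1 is drawn as a triple bond. The other product is an open chain of three atoms, N9, N6 and C2, with the methyl group at the N9 end and the furan ring at the C2 end. No pair of atoms is newly joined on the product side. C2-N6 is drawn as a triple bond in the chain, where N9 carries a negative formal charge and N6 a positive one. The reactant is drawn with no formal charge on any atom.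

The class is one in which one molecule becomes two; both reaction energies are differences between the separate, relaxed molecules of the two sides, product side less reactant side; the level is B3LYP-D3(BJ)/def2-SVP in the gas phase, for geometries and harmonic frequencies too; 298.15 K, every species an ideal gas at 1 atm. The correction of this step is -16.8 kcal/mol: its reaction energy is 24.2 kcal/mol in electronic energy and 7.4 kcal/mol in free energy. -13.4 kcal/mol is the entropy term by itself: splitting one molecule into two trades vibration for translation and rotation; beside the entropy term stands -3.4 kcal/mol of zero-point energy and thermal enthalpy. Across all classes, over 8,144 computed steps in which one molecule becomes two (none larger than 24 non-hydrogen atoms), -15.1 kcal/mol is the median correction, and from -17.1 kcal/mol to -13.3 kcal/mol lie four in five; for a similar step of a class not counted here: take 15.1 kcal/mol off its electronic reaction energy; margin 2.0 kcal/mol. That margin comes from the steps counted, most of which lose a small molecule, and does not hold for every class: many steps that split a molecule take off about 18 kcal/mol. Among 274 counted steps of this class the median correction is -16.5 kcal/mol; -17.2 kcal/mol to -15.7 kcal/mol holds four in five; this step's own correction lies inside that range. On a further step of the class the estimate of the reaction energy in free energy is its electronic reaction energy less 16.5 kcal/mol, give or take 0.8 kcal/mol, as far as that range reaches from the median; the margins told here describe the correction's spread, not the reaction energy's accuracy. For this step the coarser estimate is 9.1 kcal/mol, the computed value 7.4 kcal/mol: 1.7 kcal/mol away, inside the coarser rule's margin of 2.0 kcal/mol. Worked with the class's median, 24.2 kcal/mol less 16.5 kcal/mol comes to 7.7 kcal/mol, 0.3 kcal/mol from the computed 7.4 kcal/mol, inside the class's margin of 0.8 kcal/mol; of the two the class's rule lands nearer.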